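`C=CC[N+:3](=[CH2:1])[O-:2].CC[C:9]#[CH:5]`

Five atoms carry every change in this step: C1, N3 and O2 of `C=CC[N+:3](=[CH2:1])[O-:2]`, and C5 and C9 of `CC[C:9]#[CH:5]`. At the saddle point these reacting atoms form a ring of five. What can be read from the drawn structures alone? C1 is the methylene end of the carbon-nitrogen double bond, N3 bears the allyl group and the positive formal charge, and O2 bears the negative one. C5 is the end of the alkyne that holds a hydrogen, and C9 holds the ethyl group. C1-C5 forms and O2-C9 forms. C1-N3 drops to a single bond, and C5-C9 drops to a double bond. What comes out is `C=CCN1CC=C(CC)O1`, in which both formal charges are gone.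

The saddle point and the minima on both sides were optimised at B3LYP-D3(BJ)/def2-SVP in the gas phase. Each of the other levels is a single point on those structures. A sceptic now has to ask: how high is the barrier, and how much does the number depend on the level that is named with it? Before any energy, the convention: what follows is electronic energy at B3LYP-D3(BJ)/def2-SVP in the gas phase wherever nothing else is named, with each barrier counted from the separated molecules.

What does leaving the geometry's own level do to the barrier? Take the levels one by one, starting with the one whose name stands closest. For that one, in electronic energy in the gas phase, the change from B3LYP-D3(BJ)/def2-SVP to B3LYP/6-31G(d)//B3LYP-D3(BJ)/def2-SVP raises the barrier, counted from the separated molecules, by 4.9 kcal/mol. With the next name on the list, in electronic energy in the gas phase, the change from B3LYP-D3(BJ)/def2-SVP to M06-2X/6-311+G(d,p)//B3LYP-D3(BJ)/def2-SVP raises the barrier, counted from the separated molecules, by 4.3 kcal/mol. For the level after that, in electronic energy in the gas phase, the change from B3LYP-D3(BJ)/def2-SVP to PBE0-D3(BJ)/def2-TZVP//B3LYP-D3(BJ)/def2-SVP raises the barrier, counted from the separated molecules, by 2.1 kcal/mol. Two levels remain, related by name. As to the one, in electronic energy in the gas phase, the change from B3LYP-D3(BJ)/def2-SVP to ωB97M-V/def2-TZVP//B3LYP-D3(BJ)/def2-SVP raises the barrier, counted from the separated molecules, by 4.7 kcal/mol. As to the other, in electronic energy in the gas phase, the change from B3LYP-D3(BJ)/def2-SVP to ωB97X-D/def2-SVP//B3LYP-D3(BJ)/def2-SVP raises the barrier, counted from the separated molecules, by 2.5 kcal/mol.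

A shift still says nothing about the height itself. Which number goes with which name? In the same order of levels, the barrier in electronic energy above the separated molecules in the gas phase, always with the saddle point and the minima on both sides as optimised at B3LYP-D3(BJ)/def2-SVP, comes to 7.1 kcal/mol at B3LYP-D3(BJ)/def2-SVP, 12.1 kcal/mol at B3LYP/6-31G(d), 11.4 kcal/mol at M06-2X/6-311+G(d,p), 9.3 kcal/mol at PBE0-D3(BJ)/def2-TZVP, 11.8 kcal/mol at ωB97M-V/def2-TZVP and 9.7 kcal/mol at ωB97X-D/def2-SVP.

And how much energy separates the two sides of the step? At the geometry's own level the calculation finds a -52.5 kcal/mol reaction energy in electronic energy between the separate, relaxed molecules of the two sides at B3LYP-D3(BJ)/def2-SVP in the gas phase. The single point next in line yields a -47.8 kcal/mol reaction energy in electronic energy between the separate, relaxed molecules of the two sides at B3LYP/6-31G(d)//B3LYP-D3(BJ)/def2-SVP in the gas phase. Then comes a -51.5 kcal/mol reaction energy in electronic energy between the separate, relaxed molecules of the two sides at M06-2X/6-311+G(d,p)//B3LYP-D3(BJ)/def2-SVP in the gas phase. The fourth entry is a -54.0 kcal/mol reaction energy in electronic energy between the separate, relaxed molecules of the two sides at PBE0-D3(BJ)/def2-TZVP//B3LYP-D3(BJ)/def2-SVP in the gas phase. The two remaining single points yield a -52.4 kcal/mol reaction energy in electronic energy between the separate, relaxed molecules of the two sides at ωB97M-V/def2-TZVP//B3LYP-D3(BJ)/def2-SVP in the gas phase and a -57.8 kcal/mol reaction energy in electronic energy between the separate, relaxed molecules of the two sides at ωB97X-D/def2-SVP//B3LYP-D3(BJ)/def2-SVP in the gas phase.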